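`CC(C)C[C:7](=[S:9])[O:3][c:8]1ccccc1`

C7 carries an isobutyl chain, a doubly bonded sulfur, S9, and a singly bonded oxygen, O3. O3 in turn holds the phenyl ring through the ring carbon C8, and S9 has no other neighbour. The step as drawn is `CC(C)C[C:7](=[S:9])[O:3][c:8]1ccccc1>>CC(C)C[C:7]([S:9][c:8]1ccccc1)=[O:3]`.

Comparing the two sides, C8-S9 forms and C8-O3 breaks. C7-S9 drops to a single bond, and O3-C7 rises to a double bond. The ring thus ends up on sulfur, and the chain on C7 stays in place.

As drawn, from left to right, this step is a 1,3 shift of an aryl group from oxygen to sulfur in O-aryl thiono compounds.

How high is the saddle point between these two ends? And which of the several figures for one saddle point is meant by "the barrier"?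

A convention comes first: here the level is ωB97M-V/def2-TZVP//B3LYP-D3(BJ)/def2-SVP in the gas phase, energies are told in electronic energy and a barrier is measured from the reactant at its lowest located minimum, save where something else is named. On that footing, the calculation arrives at a barrier of 43.6 kcal/mol at ωB97M-V/def2-TZVP//B3LYP-D3(BJ)/def2-SVP in the gas phase, in electronic energy, above the reactant at its lowest located minimum.

What becomes of this figure as the kind of energy changes? With the vibrational ground state counted in, the saddle point stands at a barrier of 41.7 kcal/mol at ωB97M-V/def2-TZVP//B3LYP-D3(BJ)/def2-SVP in the gas phase, in electronic energy with zero-point energy, above the reactant at its lowest located minimum. Enthalpy comes next, with a barrier of 41.6 kcal/mol at ωB97M-V/def2-TZVP//B3LYP-D3(BJ)/def2-SVP in the gas phase, in enthalpy, above the reactant at its lowest located minimum.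

Next comes the quantity that enters a rate constant: the reversible work of carrying the reactant to the transition state at constant temperature and pressure. Its plain form here is a barrier of 42.4 kcal/mol at ωB97M-V/def2-TZVP//B3LYP-D3(BJ)/def2-SVP in the gas phase, in free energy (harmonic, 1 atm), above the reactant at its lowest located minimum.

What does the treatment of the low modes do to it? The answer comes as a barrier of 41.9 kcal/mol at ωB97M-V/def2-TZVP//B3LYP-D3(BJ)/def2-SVP in the gas phase, in free energy (low modes after Grimme, 1 atm), above the reactant at its lowest located minimum.

And the standard state? The harmonic figure becomes a barrier of 42.4 kcal/mol at ωB97M-V/def2-TZVP//B3LYP-D3(BJ)/def2-SVP in the gas phase, in free energy (harmonic, 1 M), above the reactant at its lowest located minimum. The figure with treated low modes becomes a barrier of 41.9 kcal/mol at ωB97M-V/def2-TZVP//B3LYP-D3(BJ)/def2-SVP in the gas phase, in free energy (low modes after Grimme, 1 M), above the reactant at its lowest located minimum.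

From where is the count made? One molecule reacts here, so no complex of two partners enters the question. The minimum at the reactant end of the path is a starting point of its own, and from it the climb comes out as a barrier of 43.6 kcal/mol at ωB97M-V/def2-TZVP//B3LYP-D3(BJ)/def2-SVP in the gas phase, in electronic energy, above the minimum at the reactant end of the path.

Where does the step lead?

The path ends with a -11.5 kcal/mol reaction energy at ωB97M-V/def2-TZVP//B3LYP-D3(BJ)/def2-SVP in the gas phase, in electronic energy, between the minima at the two ends of the path.

It also carries a -10.4 kcal/mol reaction energy at B3LYP-D3(BJ)/def2-SVP in the gas phase, in electronic energy, between the minima at the two ends of the path.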